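I start at the reactant end of the path, with the molecule as drawn. The step reads `COc1nc[c:9]([N:8]=[N+:6]=[N-:1])[n:4][cH:2]1>>COc1nc[c:9]2[n:4]([cH:2]1)[n:1][n:6][n:8]2`. The step drawn here, read from left to right, is an azide-tetrazole ring closure.

I take the left side. It has one six-membered ring with two ring nitrogens. N4 is one of them, bonded to C9 and C2. C9 carries the azide chain, and the chain runs N8, N6, N1. N6 bears a formal plus charge. N1 bears a formal minus charge. N1 is the chain's end and is bonded to N6 alone. A methoxy group stands on the ring carbon next to C2.

Now the right side. It has a new five-membered ring fused to the six-membered one. The atoms of that ring are C9, N8, N6, N1 and N4. The formal charges are gone from the drawing. One bond forms, N4-N1. No drawn bond breaks. Both sides hold the same atoms, and no hydrogen moves. Counted along the chain from C9, N1 is the third atom, so the chain's end reaches back to the ring nitrogen N4. I commit to that as the one new bond to follow along the path.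

Two conventions come next. For the energies, unless something else is named, an energy here is an electronic energy at B3LYP-D3(BJ)/def2-SVP in the gas phase, and a barrier is counted from the minimum at the reactant end of the path. For the bonds, bond orders are Wiberg bond orders in the IAO basis.

I go along the path now. I watch N4 and N1. At 1% of the stretch of the path in which the bonds change the electronic energy at B3LYP-D3(BJ)/def2-SVP in the gas phase is 15.3 kcal/mol above the minimum at the reactant end of the path, with N4-N1 at 2.43 Å (bond order 0.09).

Where does the transition state lie? The transition state comes at 53% of the stretch of the path in which the bonds change.

How high is the barrier? The calculation gives a barrier of 23.5 kcal/mol in electronic energy above the minimum at the reactant end of the path at B3LYP-D3(BJ)/def2-SVP in the gas phase. Beside it stands a barrier of 22.7 kcal/mol in electronic energy above the minimum at the reactant end of the path at ωB97M-V/def2-TZVP//B3LYP-D3(BJ)/def2-SVP in the gas phase.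

What position does the transition state take? Judged by how far the bond change has come at the transition state, 40% (under 40% early, over 60% late), the transition state is central; the per cent of the stretch says where it lies on the way, which is another measure. The path runs in one stage.

How far along the stretch is N4-N1 half changed? N4-N1 is half changed at 62% of the stretch of the path in which the bonds change.

I return to N4 and N1. At 99% of the stretch of the path in which the bonds change the electronic energy at B3LYP-D3(BJ)/def2-SVP in the gas phase is 9.2 kcal/mol above the minimum at the reactant end of the path, with N4-N1 at 1.41 Å (bond order 1.15). At 99% of that stretch the path is not yet at its end: the energy there lies 4.0 kcal/mol above the minimum at the product end of the path. Last comes a reaction energy in electronic energy between the minima at the two ends of the path at B3LYP-D3(BJ)/def2-SVP in the gas phase that comes to 5.2 kcal/mol.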